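`C=CC[N+:1](=[CH2:7])[O-:3].C1CC1[CH:8]=[CH2:5]>>C=CC[N:1]1[CH2:7][CH2:5][C@@H:8](C2CC2)[O:3]1` is the cyclopropyl member, and `C=CC[N+:1](=[CH2:7])[O-:3].O=[N+]([O-])[CH:8]=[CH2:5]>>C=CC[N:1]1[CH2:7][CH2:5][C@@H:8]([N+](=O)[O-])[O:3]1` is the nitro member. The two reactions shown share their class: either one, taken from left to right as drawn, is a 1,3-dipolar cycloaddition of a nitrone to an alkene.

The two drawings differ in one group, the one on C8: a cyclopropyl ring in the cyclopropyl member, a nitro group in the nitro member. On the left-hand side of each reaction stand two molecules. One is the same nitrone in both: N1 carries an allyl chain, a double bond to the methylene carbon C7 and a single bond to O3, with a positive charge on N1 and a negative charge on O3. The other is an alkene, with C5 as its bare methylene end and C8 as the carbon that bears the group. On the right-hand side stands one molecule, with a five-membered ring that runs N1, C7, C5, C8, O3 and back to N1, and the charges on N1 and O3 are gone. For both reactions alike, two new bonds form, C7-C5 and O3-C8. C7-N1 drops to a single bond, and C5-C8 drops to a single bond. The changed group stands directly on C8, an atom whose bonds change: on the left-hand side this is an alkene carbon, on the right-hand side a ring carbon bonded to O3.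

Reactants and products keep their gas-phase structures, and the solvent model is applied to these in a single-point calculation; what is compared throughout is the electronic reaction energy at B3LYP-D3(BJ)/def2-SVP; which member has the lower, that is the more negative, reaction energy is said only for differences above 1.0 kcal/mol; right-hand side less left-hand side, taken between the separate, relaxed molecules of the two sides: that is either member's reaction energy. The cyclopropyl member's reaction energy in the gas phase amounts to -31.9 kcal/mol, the nitro member's to -36.5 kcal/mol; the two differ by 4.6 kcal/mol, with the nitro member the lower. In a conductor-like polarizable continuum model of toluene the reaction energy of the cyclopropyl member is -30.3 kcal/mol and that of the nitro member -34.5 kcal/mol; the two differ by 4.2 kcal/mol, with the nitro member the lower. Run the nitro member's reaction forwards and the cyclopropyl member's backwards, on paper: the energy of that exchange is the nitro member's reaction energy less the cyclopropyl member's. From the gas phase to the conductor-like model of toluene, +1.6 kcal/mol is the shift of the cyclopropyl member's reaction energy and +2.0 kcal/mol that of the nitro member's; the difference reads -4.6 kcal/mol in the gas phase and -4.2 kcal/mol in the conductor-like model of toluene and so changes by 0.4 kcal/mol. For this class the count runs over 286 pairs, which draw on 353 reactions: this change of medium shifts a reaction energy by 2.1 kcal/mol and the difference within a pair by 0.4 kcal/mol, median sizes; in eight pairs out of ten the difference changes by at most 0.7 kcal/mol; for the 195 pairs that can be ranked in the gas phase, the ranking in the conductor-like model of toluene is the same in 176, reversed in none and too close to call in 19; this pair is part of that count. In the case of one more pair from this class, the difference in the gas phase serves as the estimate in the conductor-like model of toluene, to within 0.7 kcal/mol eight times out of ten; in 176 of the 195 ranked pairs the lower member stays the same; the 0.4 kcal/mol of a difference compares with 2.1 kcal/mol for a reaction energy on its own: at least double; agreement between the two settings is counted; the accuracy of the continuum model is a separate matter. This pair: a change of 0.4 kcal/mol in the difference, within the 0.7 kcal/mol that covers eight pairs in ten; the ranking is the same both times: the nitro member lies lower in the gas phase and in the conductor-like model of toluene.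

How often such an estimate holds was counted on some computed cases of the class; for further cases it may hold less often.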